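`C/[CH:2]=[N+:9](/C)[O-:4].C/[CH:6]=[CH:5]/CO>>C[C@H:2]1[N:9](C)[O:4][C@@H:6](C)[C@@H:5]1CO`

`C/[CH:2]=[N+:9](/C)[O-:4].CO/[CH:5]=[CH:6]/C>>CO[C@H:5]1[C@H:2](C)[N:9](C)[O:4][C@@H:6]1C`

Read from left to right, both reactions drawn here are of one class: each is a 1,3-dipolar cycloaddition of a nitrone to an alkene.

The hydroxymethyl member and the methoxy member share the nitrone. It's a three-atom unit, C2, N9 and O4, with a double bond between C2 and N9, a formal plus charge on N9 and a formal minus charge on O4. C2 and N9 each bear one methyl group. The partner in each member is an open-chain alkene with its double bond between C5 and C6, and C6 bears a methyl group in both. Two bonds form: C2-C5 and O4-C6. C2-N9 drops to a single bond, C5-C6 drops to a single bond, and no bond breaks as drawn. The one change is the group on C5: in the hydroxymethyl member, a methylene carbon bearing a hydroxyl group; in the methoxy member, an oxygen bearing a methyl group. Note for later: this group sits directly on a reacting atom, C5, which gains the new bond to C2. Products: each is a saturated five-membered ring of O4, N9, C2, C5 and C6, formal charges gone, methyl groups still on C2, N9 and C6. The hydroxymethyl member's ring has the hydroxymethyl group on C5, the methoxy member's ring the methoxy group there.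

Both members' barriers are counted from the separated molecules; a gap is called only where it is larger than 1.0 kcal/mol; one set of geometries, from the gas phase, serves both media; electronic energy and the level B3LYP-D3(BJ)/def2-SVP apply to every barrier here.

The barriers in the gas phase are 9.4 kcal/mol for the hydroxymethyl member and 13.4 kcal/mol for the methoxy member; the hydroxymethyl member's is the lower by 4.0 kcal/mol.

In a conductor-like polarizable continuum model of toluene the barrier is 11.8 kcal/mol for the hydroxymethyl member and 15.7 kcal/mol for the methoxy member; the gap is 3.9 kcal/mol, and the lower barrier is the hydroxymethyl member's.

Set against the gas phase, the conductor-like model of toluene moves the hydroxymethyl member's barrier by +2.4 kcal/mol and the methoxy member's by +2.3 kcal/mol: the gap (the methoxy member's barrier less the hydroxymethyl member's) goes from +4.0 kcal/mol to +3.9 kcal/mol and so moves by 0.1 kcal/mol.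

Among 348 counted pairs that 443 reactions of the class form, barriers move by 1.7 kcal/mol in the median, gaps by 0.3 kcal/mol, each taken without its sign; in eight of ten pairs the gap moves by 0.5 kcal/mol at most; taken over the 252 pairs whose gap is called in the gas phase: the same order in the conductor-like model of toluene in 236, the other order in none, too close to call in 16; this pair is one of those counted.

Where a further pair of the class comes in, take the gap in the gas phase as the estimate of the gap in the conductor-like model of toluene, usually to within 0.5 kcal/mol; against a gap's 0.3 kcal/mol, a barrier's own median move is 1.7 kcal/mol: twice as much or more; these numbers are on the change of medium alone, not on how true the continuum model is.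

The gap of this pair moves by 0.1 kcal/mol, which lies within the 0.5 kcal/mol that covers eight cases of ten; the hydroxymethyl member has the lower barrier in the gas phase and in the conductor-like model of toluene alike: the order holds.

How often such an estimate holds was counted on some computed cases of the class; for further cases it may hold less often.

The gas-phase barriers are better taken from ωB97M-V/def2-TZVP, which on the same geometries gives 16.5 kcal/mol for the hydroxymethyl member and 18.7 kcal/mol for the methoxy member.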